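In `C/[C:1](C1OCCO1)=[S+:8]\[O-:5].O=C[CH:4]=[CH2:3]>>C[C@@:1]1(C2OCCO2)[S:8][O:5][C@H:4](C=O)[CH2:3]1`, C1 of the sulfine carries a methyl group and a dioxolane ring, S8 bears O5, C4 of the alkene carries a formyl group, and C3 is a methylene end. As drawn, from left to right, this step is a 1,3-dipolar cycloaddition of a sulfine (a thiocarbonyl oxide) to an alkene. C1-C3 and O5-C4 are the two bonds that form, closing a ring of C1, C3, C4, O5 and S8. C1-S8 and C3-C4 each drop to a single bond. The transition state is endo, with the formyl group s-trans to the C3-C4 double bond, and its reacting atoms form a ring of five atoms.

The forecaster reasoned that the methyl group and the ring on C1 would make that carbon a quaternary centre and raise the barrier somewhat above that of an unsubstituted sulfine. The forecaster judged sulfines to be dipoles of limited reactivity. The forecaster reasoned that trading a weak carbon-sulfur pi bond and a carbon-carbon pi bond for two new sigma bonds should make the step clearly exothermic. The release of energy should be less than in an all-carbon cycloaddition, the forecaster argued, because the sulfur-oxygen and carbon-oxygen bonds would be weaker than two carbon-carbon bonds, but this mistook the sulfine's existing sulfur-oxygen bond for a new one, when the new bonds are carbon-carbon and carbon-oxygen.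

What follows is electronic energy at ωB97M-V/def2-TZVP on geometries from B3LYP-D3(BJ)/def2-SVP in the gas phase wherever nothing else is named, with each barrier counted from the separated molecules. The calculation gives a 21.6 kcal/mol barrier in electronic energy above the separated molecules at ωB97M-V/def2-TZVP//B3LYP-D3(BJ)/def2-SVP in the gas phase. As to the height of this climb, the blind forecast of 17.0 kcal/mol for the barrier in electronic energy above the separated molecules at ωB97M-V/def2-TZVP//B3LYP-D3(BJ)/def2-SVP in the gas phase lies 4.6 kcal/mol under the calculated value.

That number is only one way of quoting the same saddle point. Zero-point energy is the vibrational energy that a molecule keeps even at absolute zero. The correction leads to a 23.0 kcal/mol barrier in electronic energy with zero-point energy above the separated molecules at ωB97M-V/def2-TZVP//B3LYP-D3(BJ)/def2-SVP in the gas phase. Going from electronic energy to electronic energy with zero-point energy at B3LYP-D3(BJ)/def2-SVP in the gas phase raises the barrier, counted from the separated molecules, by 1.4 kcal/mol. Enthalpy comes next, with a 22.2 kcal/mol barrier in enthalpy above the separated molecules at ωB97M-V/def2-TZVP//B3LYP-D3(BJ)/def2-SVP in the gas phase. Going from electronic energy to enthalpy at B3LYP-D3(BJ)/def2-SVP in the gas phase moves the barrier, counted from the separated molecules, by 0.6 kcal/mol, which counts as about the same. Free energy brings a 36.3 kcal/mol barrier in free energy (harmonic, 1 atm) above the separated molecules at ωB97M-V/def2-TZVP//B3LYP-D3(BJ)/def2-SVP in the gas phase. Going from electronic energy to free energy (harmonic, 1 atm) at B3LYP-D3(BJ)/def2-SVP in the gas phase raises the barrier, counted from the separated molecules, by 14.7 kcal/mol. The treatment of low modes gives a 36.7 kcal/mol barrier in free energy (low modes after Grimme, 1 atm) above the separated molecules at ωB97M-V/def2-TZVP//B3LYP-D3(BJ)/def2-SVP in the gas phase. A change of standard state gives a 34.4 kcal/mol barrier in free energy (harmonic, 1 M) above the separated molecules at ωB97M-V/def2-TZVP//B3LYP-D3(BJ)/def2-SVP in the gas phase. With both choices in place, the saddle point stands at a 34.8 kcal/mol barrier in free energy (low modes after Grimme, 1 M) above the separated molecules at ωB97M-V/def2-TZVP//B3LYP-D3(BJ)/def2-SVP in the gas phase.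

The level of theory is a separate choice. Keeping the structures of the saddle point and of the minima on both sides as B3LYP-D3(BJ)/def2-SVP gave them, the barrier in electronic energy above the separated molecules in the gas phase is 10.1 kcal/mol at B3LYP-D3(BJ)/def2-SVP, 10.4 kcal/mol at B3LYP-D3(BJ)/6-31G(d), 13.7 kcal/mol at M06-2X/6-31G(d), 15.4 kcal/mol at ωB97X-D/def2-SVP and 21.6 kcal/mol at ωB97M-V/def2-TZVP. Set against the level of the geometries, going from B3LYP-D3(BJ)/def2-SVP to B3LYP-D3(BJ)/6-31G(d)//B3LYP-D3(BJ)/def2-SVP, in electronic energy in the gas phase, moves the barrier, counted from the separated molecules, by 0.3 kcal/mol, which counts as about the same. Going from B3LYP-D3(BJ)/def2-SVP to M06-2X/6-31G(d)//B3LYP-D3(BJ)/def2-SVP, in electronic energy in the gas phase, raises the barrier, counted from the separated molecules, by 3.6 kcal/mol. Going from B3LYP-D3(BJ)/def2-SVP to ωB97X-D/def2-SVP//B3LYP-D3(BJ)/def2-SVP, in electronic energy in the gas phase, raises the barrier, counted from the separated molecules, by 5.3 kcal/mol.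

The step ends in the five-membered ring of the product. It has a reaction energy of -27.6 kcal/mol in electronic energy between the minima at the two ends of the path at ωB97M-V/def2-TZVP//B3LYP-D3(BJ)/def2-SVP in the gas phase. It also shows a reaction energy of -31.4 kcal/mol in electronic energy between the minima at the two ends of the path at B3LYP-D3(BJ)/def2-SVP in the gas phase. The step further has a reaction energy of -34.0 kcal/mol in electronic energy between the separate, relaxed molecules of the two sides at ωB97M-V/def2-TZVP//B3LYP-D3(BJ)/def2-SVP in the gas phase. The blind forecast of -24.0 kcal/mol for the reaction energy in electronic energy between the separate, relaxed molecules of the two sides at ωB97M-V/def2-TZVP//B3LYP-D3(BJ)/def2-SVP in the gas phase lies 10.0 kcal/mol over the calculated value.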